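`N#Cc1ccc([C:4]([O:3][CH2:8][C:6]#[CH:5])=[CH2:1])cc1`

One bond has to be made, C1-C5, and one has to be broken, O3-C8, in this reaction: `N#Cc1ccc([C:4]([O:3][CH2:8][C:6]#[CH:5])=[CH2:1])cc1>>N#Cc1ccc([C:4](=[O:3])[CH2:1][CH:5]=[C:6]=[CH2:8])cc1`. As drawn, from left to right, this step is a propargyl Claisen-type [3,3]-sigmatropic rearrangement to an allene.

The starting material `[CH:5]#[C:6][CH2:8][O:3][C:4](=[CH2:1])c1ccc(C#N)cc1` is built around C4. That carbon carries three things: a benzene ring, the oxygen O3, and a double bond to the methylene carbon C1. The benzene ring has two substituents, C4 at one position and a cyano group at the position opposite. The cyano group and the benzene ring stand outside the reacting atoms, and both appear unchanged on the product side. O3 is an ether oxygen: on one side it is joined to C4, on the other to the methylene carbon C8. C8 is joined to C6, and C6 is tied by a triple bond to C5, the end of the chain, which bears one hydrogen. The molecule is an enol ether on one side of O3 and a propargyl ether on the other.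

The path from C1 through C4, O3, C8 and C6 to C5 runs along six atoms, and C1 and C5 are its two ends, unbonded in the starting material. At the saddle point these six reacting atoms form a ring, with C1-C5 the bond being made and O3-C8 the bond being broken.

Four other bonds change order. C4-O3 rises to a double bond. C1-C4 drops to a single bond. C8-C6 rises to a double bond. C6-C5 drops to a double bond.

The product `[CH2:8]=[C:6]=[CH:5][CH2:1][C:4](=[O:3])c1ccc(C#N)cc1` is a ketone at C4 and carries an allene at the end of its chain, joined through the methylene carbon C1.

In this class one molecule passes through the saddle point; level, geometries and harmonic frequencies: B3LYP-D3(BJ)/def2-SVP, gas phase; both barriers count from the reactant at its lowest located minimum. Vibrations keep half a quantum each even at absolute zero: the zero-point energy; its change on the way to the saddle point goes into the barrier. A correction of -1.2 kcal/mol leads from 24.3 kcal/mol in electronic energy to 23.1 kcal/mol with zero-point energy. In the 177 reactions counted for this class the median correction is -1.8 kcal/mol, four in five from -2.0 kcal/mol to -1.1 kcal/mol. Among these reactions a correction of -1.8 kcal/mol brought the electronic barrier to the one with zero-point energy, within a margin of 0.7 kcal/mol, in at least four cases in five. Here: 24.3 kcal/mol less 1.8 kcal/mol leaves 22.5 kcal/mol, against 23.1 kcal/mol computed: 0.6 kcal/mol apart, inside the margin.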